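Question: which bonds change between the labelled atoms of this step, and what barrier does it have?

The groups at the reacting atoms can be read off the drawing `C[C:5]#[N+:3][S-:4].CC(C)N(C)[C:1]#[N:2]>>CC(C)N(C)[c:1]1[s:4][n:3][c:5](C)[n:2]1`: a methyl group sits on C5, and a nitrogen carrying one methyl and one isopropyl group sits on C1.

The step drawn here, read from left to right, is a 1,3-dipolar cycloaddition of a nitrile sulfide to a nitrile.

The nitrile sulfide is `C[C:5]#[N+:3][S-:4]`. Its reacting chain runs C5, N3, S4, with the methyl group on the carbon end. C5 is triple-bonded to N3, N3 carries a formal positive charge, and S4, the terminal atom, carries a formal negative charge. The nitrile is `CC(C)N(C)[C:1]#[N:2]`. C1 is triple-bonded to N2, and this molecule has no formal charges. S4 and N2 bear no substituent in their reactants, as each is a terminal atom. The nitrogen on C1 stands outside the reacting atoms, and its methyl and isopropyl groups appear unchanged on both sides of the arrow.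

The two ends of the chain, C5 and S4, are the atoms that bond to the nitrile. C5 bonds to N2 and S4 bonds to C1, so two bonds form: C5-N2 and S4-C1. The drawing marks no bond as broken. C5-N3 and N2-C1 are each a triple bond on the left of the arrow and a ring bond on the right. The nitrogen-sulfur bond of the chain stands on both sides.

The product `C[c:5]1[n:3][s:4][c:1](N(C)C(C)C)[n:2]1` has a new five-membered ring made of S4, N3, C5, N2 and C1, which is one sulfur, two nitrogens and two carbons. C5 now bears N2 beside its methyl group, C1 now bears S4 beside its nitrogen substituent, and the formal charges on N3 and S4 are gone.

Counted from the separated molecules; in this class two molecules meet at the saddle point; all at B3LYP-D3(BJ)/def2-SVP in the gas phase, the geometries and harmonic frequencies too. Added here is the change in zero-point energy, the energy that a molecule's vibrations keep even at absolute zero. This reaction's barrier: 3.0 kcal/mol in electronic energy, 4.1 kcal/mol with zero-point energy; the correction is +1.1 kcal/mol. Over 30 counted reactions of the class: a median of +0.9 kcal/mol, +0.6 kcal/mol to +1.3 kcal/mol for four in five. A margin of 0.4 kcal/mol around the electronic barrier plus 0.9 kcal/mol took in at least four in five of these reactions: keep it for a further reaction. For this reaction the sum is 3.9 kcal/mol, the computed barrier 4.1 kcal/mol: a gap of 0.2 kcal/mol, inside the margin.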